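`C[S@@+:7]([CH2:1][CH:9]=[CH2:8])[CH-:5]c1cc(F)cc(F)c1`

C5 stands between S7 and an aryl ring bearing two fluorine atoms in the reaction `C[S@@+:7]([CH2:1][CH:9]=[CH2:8])[CH-:5]c1cc(F)cc(F)c1>>C[S:7][C@@H:5](c1cc(F)cc(F)c1)[CH2:8][CH:9]=[CH2:1]`. The step drawn here, read from left to right, is a [2,3]-sigmatropic rearrangement of an allylic sulfonium or ammonium ylide.

What is the reactant? It is one overall neutral molecule with two formal charges on neighbouring atoms: S7 is positive and C5 is negative. S7 carries three carbon groups: a methyl group, C5 and C1. It is drawn with a defined configuration. C5 bears one hydrogen and the aryl ring, whose two fluorine atoms both stand meta to the ring carbon attached to C5.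

What makes up the allyl part? C1 is a methylene group joined to S7 and to C9. C9 bears one hydrogen and is doubly bonded to C8, a terminal methylene group. The chain C1, C9, C8 is the part that shifts. The methyl group on S7 and the aryl ring on C5 are drawn the same on both sides of the arrow.

Which bonds change? The C1-S7 bond breaks. A new bond, C8-C5, forms. C9-C1 rises to a double bond, and C8-C9 drops to a single bond. The sulfur-carbon bond between S7 and C5 stays, drawn single on both sides.

What is new in the product? C5 now bears S7, its hydrogen, the aryl ring and C8, and it is drawn as a stereocentre with a defined configuration. Both formal charges are gone, which leaves a neutral thioether with S7 between the methyl group and C5. C1 is now the terminal methylene group of the new alkene.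

Electronic energies in the gas phase, barriers from the reactant at its lowest located minimum; both levels on geometries from B3LYP-D3(BJ)/def2-SVP. This step's barrier reads 3.2 kcal/mol at B3LYP/def2-SVP and 2.9 kcal/mol at B3LYP-D3(BJ)/def2-SVP, a move by -0.3 kcal/mol. Of its class 31 steps are computed alike: for them that move has a median of -0.6 kcal/mol, and eight of ten lie between -1.5 kcal/mol and +0.1 kcal/mol: this step lies inside that span. What to allow for on a next step of this class computed alike: 0.9 kcal/mol around the barrier at B3LYP/def2-SVP with the class's median added, as in eight of ten or more of these steps. This step's own sum, 2.6 kcal/mol, misses its barrier at B3LYP-D3(BJ)/def2-SVP by 0.3 kcal/mol: within the allowance; without the median added the miss is 0.3 kcal/mol; this step is itself among the 31 steps counted.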